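Here is your reaction: `C[C:5]#[N+:6][O-:7].C/[N:2]=[CH:9]/CC(F)(F)F>>C[C:5]1=[N:6][O:7][C@@H:9](CC(F)(F)F)[N:2]1C`. What sits on the reacting atoms? In the nitrile oxide `C[C:5]#[N+:6][O-:7]` you find a methyl group on C5, which is triple-bonded to N6; N6 carries the formal positive charge and O7 the formal negative one. In the imine `C/[N:2]=[CH:9]/CC(F)(F)F`, N2 bears a methyl group and is double-bonded to C9, and C9 bears one hydrogen and a methylene that carries a trifluoromethyl group. As drawn, from left to right, this step is a 1,3-dipolar cycloaddition of a nitrile oxide to an imine. Which bonds must change? Two new bonds form: C5-N2 joins the nitrile oxide carbon to the imine nitrogen, and O7-C9 joins the oxygen to the imine carbon. The C5-N6 triple bond becomes a double bond, and N2-C9 drops to a single bond. What do you get? The product `C[C:5]1=[N:6][O:7][C@@H:9](CC(F)(F)F)[N:2]1C` holds a five-membered ring, closed by those two new bonds. The formal charges on N6 and O7 are gone, and C9 is now a stereocentre bearing O7, N2, its hydrogen and the side chain. Counted from the separated molecules: electronic energies, gas phase, geometries from B3LYP-D3(BJ)/def2-SVP throughout. From B3LYP-D3(BJ)/def2-SVP to ωB97M-V/def2-TZVP this step's barrier goes from 7.4 kcal/mol to 10.9 kcal/mol: by +3.5 kcal/mol. The 72 steps of its class computed alike show +4.3 kcal/mol in the median for that change, eight of ten between +3.4 kcal/mol and +5.4 kcal/mol: this step lies inside that span. For a next step of this class computed alike, add the class's median to its barrier at B3LYP-D3(BJ)/def2-SVP and allow 1.1 kcal/mol either way for the barrier at ωB97M-V/def2-TZVP: of the steps counted, eight of ten or more bear that out. Two distances for this step: 3.5 kcal/mol between its barriers at B3LYP-D3(BJ)/def2-SVP and at ωB97M-V/def2-TZVP as they stand, 0.8 kcal/mol once the median is added (11.7 kcal/mol): the latter is within the allowance. The 72 steps counted include this step.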